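How far along its path does the saddle point of this step lie, and does this step go with the other members of its class?

Let us start with the bonds, in the reaction as drawn, `[CH:4]#[N+:6][CH2-:9].COC(=O)c1ccc([C:5]#[C:3]C)cc1>>COC(=O)c1ccc([C:5]2=[C:3](C)[CH:4]=[N:6][CH2:9]2)cc1`: C4-C3 has to be made, and C9-C5 has to be made.

The step drawn here, read from left to right, is a 1,3-dipolar cycloaddition of a nitrile ylide to an alkyne.

Now take the two molecules in turn, atom by atom. The first partner, `[CH:4]#[N+:6][CH2-:9]`, is a chain of three heavy atoms: C4, N6 and C9. C4 is the end that carries one hydrogen, and a triple bond joins it to N6. N6 stands in the middle, bears a formal positive charge and has no hydrogen. C9 is the other end, with two hydrogens and a formal negative charge.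

The second partner, `C[C:3]#[C:5]c1ccc(C(=O)OC)cc1`, is an alkyne with a substituent at each end. C3 carries a methyl group. C5 carries a benzene ring, and that ring has a methyl ester at the position opposite the alkyne. Neither C3 nor C5 has a hydrogen on it.

Next, follow the atoms into the product, `COC(=O)c1ccc([C:5]2=[C:3](C)[CH:4]=[N:6][CH2:9]2)cc1`. C4-C3 forms and C9-C5 forms, so the chain of the first partner and the two alkyne carbons close up into a ring. The triple bond C3-C5 of the alkyne is a double bond in the product. The carbon-nitrogen triple bond of the first partner likewise appears as a carbon-nitrogen double bond.

The new ring has five members, one of them nitrogen, and the product carries no formal charges. Around the ring, C3 keeps its methyl group, C5 keeps its benzene ring with the ester, C4 keeps its hydrogen, and C9 keeps its two hydrogens, standing between N6 and C5.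

With the atoms placed, we can follow the path from its saddle point down to both ends and ask where that saddle point stands.

A bond's progress is the share made of its change in Wiberg bond order from end to end of the path; the energies, electronic, in the gas phase, at B3LYP-D3(BJ)/def2-SVP, count from the complex of the two partners.

This step's barrier is 11.9 kcal/mol and its reaction energy -84.7 kcal/mol.

The saddle point in numbers: C4-C3 2.31 Å (bond order 0.26) and C9-C5 2.57 Å (bond order 0.17).

There the two forming bonds have come 20% of their way on the mean; in its class, 207 steps computed alike, the median is 19% and eight of ten lie between 16% and 20%: this step lies at the upper edge of that span, within a point of its end.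

Cut in two at their median reaction energy, -86.8 kcal/mol, these steps stand so: the more downhill half has its saddle points at a median of 18%, the other half at 19%: within a point of each other: in this class the two halves do not part; this step is of the less downhill half.

Beside two other classes computed alike, from the most downhill on, each with its median reaction energy and the median of how far the bonds have come at its saddle points: this step's class, 207 steps: -86.8 kcal/mol, 19%; a [2,3]-sigmatropic rearrangement of an allylic sulfoxide or selenoxide (the Mislow-Evans type), 97 steps: -10.3 kcal/mol, 45%; a [1,5]-sigmatropic hydrogen shift, 648 steps: -1.4 kcal/mol, 49%.

On a next step of this step's class allow for 3 points to either side of the class's median: eight of ten or more of its steps lie within that. At the more reliable ωB97M-V/def2-TZVP the median reaction energy for the [2,3]-sigmatropic rearrangement of an allylic sulfoxide or selenoxide would be about -1 kcal/mol in place of -10.3 kcal/mol. In solution an allylic sulfoxide is as a rule more stable than its sulfenate, so that rearrangement usually runs slightly uphill.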